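`C=[C:6]1[O:4][C:9](=O)[C@@:5]1(C)c1ccncc1`

C5 in `C=[C:6]1[O:4][C:9](=O)[C@@:5]1(C)c1ccncc1` carries a methyl group and a pyridine ring, joined through the carbon opposite the ring nitrogen, and its other two bonds go to C6 and C9. C6 carries an exocyclic methylene end by a double bond and is tied to O4. C9 is the carbonyl carbon, holding its carbonyl oxygen and O4. The lactone ring of this molecule has four members. With labels, the step as drawn is `C=[C:6]1[O:4][C:9](=O)[C@@:5]1(C)c1ccncc1>>C=[C:6]=[C:5](C)c1ccncc1.O=[C:9]=[O:4]`. As drawn, from left to right, this step is a loss of carbon dioxide from a 4-alkylidene beta-lactone to an allene. Two ring bonds break: C5-C9 and O4-C6. These are opposite sides of the ring. C5-C6 rises to a double bond, and C9-O4 rises to a double bond. New in `C=[C:6]=[C:5](C)c1ccncc1` is the allene unit: C6 bears two double bonds, one to C5 and one to the methylene carbon, and C5 bears the methyl group and the pyridine ring besides. C9 leaves as `O=[C:9]=[O:4]`, with double bonds to O4 and to the former carbonyl oxygen. On geometries from B3LYP-D3(BJ)/def2-SVP throughout: electronic energies in the gas phase, with barriers from the reactant at its lowest located minimum. This step's barrier is 47.1 kcal/mol at B3LYP/def2-SVP and 46.2 kcal/mol at B3LYP-D3(BJ)/def2-SVP: it moves by -0.9 kcal/mol. In its class, 60 steps computed alike, the same change comes to -0.8 kcal/mol in the median and to between -1.4 kcal/mol and -0.4 kcal/mol in eight of ten: this step lies inside that span. The rule to carry over to a next step of this class computed alike: barrier at B3LYP/def2-SVP plus the class's median gives the barrier at B3LYP-D3(BJ)/def2-SVP, within 0.6 kcal/mol for eight of ten or more of the steps counted. Two distances for this step: 0.9 kcal/mol between its barriers at B3LYP/def2-SVP and at B3LYP-D3(BJ)/def2-SVP as they stand, 0.1 kcal/mol once the median is added (46.3 kcal/mol): the latter is within the allowance. This step belongs to the 60 steps counted.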